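The forecaster saw only the structures, the bonds that change, the level and the medium; it saw no number of the calculation. The reaction as drawn is `[CH2:8]=[NH+:6][CH2-:9].CC(=O)N(C)C[C:3]#[CH:5]>>CC(=O)N(C)C[C:3]1=[CH:5][CH2:8][NH:6][CH2:9]1`. The step drawn here, read from left to right, is a 1,3-dipolar cycloaddition of an azomethine ylide to an alkyne. Partner A is `[CH2:8]=[NH+:6][CH2-:9]`, which bears N6, C8 and C9, and partner B is `[CH:5]#[C:3]CN(C)C(C)=O`, which bears C3 and C5. In partner A, N6 stands between C8 and C9, with a double bond to C8 as drawn; N6 bears the positive charge and C9 the negative one. In partner B, C5 is the terminal carbon of the triple bond, and C3 carries the methylene group joined to the amide nitrogen. Two bonds must form, C8-C5 and C9-C3. The product ring holds five atoms, N6, C8, C5, C3 and C9, with a double bond between C3 and C5.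

The forecaster judged the unsubstituted dipole exceptionally reactive. It reasoned that the frontier orbital of the dipole would sit high and that the dipole would need little distortion. The forecaster judged the alkyne a decent partner that would lack activation. The forecaster assumed that the methylene group on C3 would offer no conjugation with the triple bond. A low barrier was expected on the electronic energy surface, counted from the separated molecules. The forecaster reasoned that any difference between the two new bonds would come from the alkyne, since the dipole looked symmetric. It expected C5 to be the more exposed end with a slightly larger orbital coefficient, so the bond at C5 should be somewhat shorter at the transition state than the bond at C3. The step should release much energy, so the forecaster concluded that the transition state would come early and that both new bonds would still be long.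

What follows is electronic energy at ωB97M-V/def2-TZVP on geometries from B3LYP-D3(BJ)/def2-SVP in the gas phase, with each barrier counted from the separated molecules, wherever nothing else is named. The calculation finds a 7.5 kcal/mol barrier in electronic energy above the complex of the two partners at ωB97M-V/def2-TZVP//B3LYP-D3(BJ)/def2-SVP in the gas phase. The second figure for the same saddle point is a -1.2 kcal/mol barrier in electronic energy above the separated molecules at ωB97M-V/def2-TZVP//B3LYP-D3(BJ)/def2-SVP in the gas phase. The blind forecast of 9.0 kcal/mol for the barrier in electronic energy above the separated molecules at ωB97M-V/def2-TZVP//B3LYP-D3(BJ)/def2-SVP in the gas phase was 10.2 kcal/mol too high. The separated molecules first bind to a complex that lies 8.7 kcal/mol below them; the saddle point lies above that complex and below the separated molecules: hence the minus sign. The step as a whole comes out at a reaction energy of -89.6 kcal/mol in electronic energy between the separate, relaxed molecules of the two sides at ωB97M-V/def2-TZVP//B3LYP-D3(BJ)/def2-SVP in the gas phase.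

Turning to the cost of reshaping the partners, the electronic distortion energy of partner B at B3LYP-D3(BJ)/def2-SVP in the gas phase, 5.8 kcal/mol, is larger than that of partner A, 3.9 kcal/mol. Against this cost stands an electronic interaction energy of -13.2 kcal/mol between the two distorted partners at the transition state at B3LYP-D3(BJ)/def2-SVP in the gas phase. Between the frontier orbitals, the gap from the HOMO of partner A to the LUMO of partner B at B3LYP-D3(BJ)/def2-SVP, 4.8 eV, is smaller than the gap from the HOMO of partner B to the LUMO of partner A at B3LYP-D3(BJ)/def2-SVP, 6.9 eV.

The saddle point shows a single imaginary frequency of 275i cm-1. The path has a single stage. C8-C5 makes up 48% of the stretching of the two forming bonds in the imaginary mode, and C9-C3 makes up 52% of the stretching of the two forming bonds in the imaginary mode. Of the two new bonds, the optimised structure has a C8-C5 distance of 2.56 Å at the transition state. The forecast of 2.22 Å for C8-C5 was 0.34 Å too short. The other new bond shows a C9-C3 distance of 2.51 Å. The forecast of 2.31 Å for C9-C3 was 0.20 Å too short. The ring itself has a C8-C5 distance of 1.51 Å at the product end of the path and a C9-C3 distance of 1.52 Å.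

Bond orders are Wiberg bond orders in the IAO basis and charges are IAO charges, at B3LYP-D3(BJ)/def2-SVP. The new bonds stand at a bond order of 0.20 for C8-C5 at the transition state and a bond order of 0.19 for C9-C3. The bonds already present stand at a bond order of 1.36 for C8-N6, a bond order of 1.37 for N6-C9 and a bond order of 2.67 for C5-C3. Partner A has -0.38 e on C8 at the reactant end of the path beside -0.32 e on C8 at the transition state. Its other end has -0.40 e on C9 at the reactant end of the path beside -0.30 e on C9 at the transition state.

How far has the bonding come at the saddle point? The two forming bonds have made 19% of their change in bond order on average. At the transition state, C8-C5 and C9-C3 are about equally far along. The blind forecast that the transition state would be early holds: this is an early transition state.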